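`C[C:1](C)=[N+:2](C1CC1)[B-:8](F)(F)[CH2:6][CH:4]=[CH2:9]>>C[C:1](C)([CH2:9][CH:4]=[CH2:6])[N:2](C1CC1)[B:8](F)F`

`C[C:1](C)=[N+:2](C(F)F)[B-:8](F)(F)[CH2:6][CH:4]=[CH2:9]>>C[C:1](C)([CH2:9][CH:4]=[CH2:6])[N:2](C(F)F)[B:8](F)F`

The two reactions drawn here belong to one class: read from left to right, each is a transfer of the allyl group from boron to the imine carbon within the adduct of an allylborane with an imine, over a ring of six, giving an aminoborane.

What stays the same in the cyclopropyl member and the difluoromethyl member is the whole reacting frame. Each starts from one molecule, in which N2 is double-bonded to C1, and C1 carries two methyl groups. N2 is also bonded to the boron atom B8, and the drawing puts a plus charge on N2 and a minus charge on B8. B8 holds two fluorine atoms and an allyl group, attached through C6, with C4 in the middle and C9 at the open end of its double bond. In both reactions the carbon-carbon bond C9-C1 forms and C6-B8 breaks, across a ring of six atoms: C1, N2, B8, C6, C4 and C9. In the same step, C9-C4 drops to a single bond, C4-C6 rises to a double bond and N2-C1 drops to a single bond.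

The one group that differs is the third substituent on N2: a cyclopropyl group in the cyclopropyl member, a difluoromethyl group in the difluoromethyl member. It lies outside the ring of six, on a ring atom next to C1, where the new bond forms, and next to B8, where the old one breaks. Each product is an aminoborane with no formal charges: N2 carries its group, C1 and B8, and B8 keeps its two fluorine atoms. C1 now holds two methyl groups and the allyl group, attached through C9, with the double bond at the C4-C6 end.

Which barrier is the lower is said only for gaps over 1.0 kcal/mol; each structure is the one optimised at B3LYP-D3(BJ)/def2-SVP, whatever the level of its energy; for either member a barrier is the height above the reactant at its lowest located minimum; electronic energy and the gas phase apply to every barrier here. The members are compared by their boat transition states, and the chair ones are left out.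

At B3LYP-D3(BJ)/def2-SVP, the cyclopropyl member has a barrier of 16.9 kcal/mol and the difluoromethyl member one of 13.5 kcal/mol: the difluoromethyl member has the lower barrier, by 3.4 kcal/mol.

At ωB97M-V/def2-TZVP the barrier is 21.3 kcal/mol for the cyclopropyl member and 18.3 kcal/mol for the difluoromethyl member; the difluoromethyl member's is the lower by 3.0 kcal/mol.

The change from B3LYP-D3(BJ)/def2-SVP to ωB97M-V/def2-TZVP moves the cyclopropyl member's barrier by +4.4 kcal/mol and the difluoromethyl member's by +4.8 kcal/mol; the gap between the two, counted as the difluoromethyl member's barrier less the cyclopropyl member's, changes from -3.4 kcal/mol to -3.0 kcal/mol, by 0.4 kcal/mol.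

Over 101 counted pairs, made of 97 reactions of this class, the sizes of the moves have these medians: 4.1 kcal/mol for a barrier, 0.4 kcal/mol for a gap; for eight of ten gaps the move is 0.7 kcal/mol or less; among the 71 pairs with a called gap at B3LYP-D3(BJ)/def2-SVP the order is the same at ωB97M-V/def2-TZVP for 70, the other way round for none and too close to call for 1; this pair is among those counted.

Should a further pair of this class come up, the gap at B3LYP-D3(BJ)/def2-SVP carries over to ωB97M-V/def2-TZVP as it is, within 0.7 kcal/mol in eight cases of ten; a single barrier is another matter: its median move, 4.1 kcal/mol, is at least twice the gap's, 0.4 kcal/mol; none of these numbers says how accurate either level is.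

The gap of this pair moves by 0.4 kcal/mol, which lies within the 0.7 kcal/mol that covers eight cases of ten; and the order stands: the lower barrier is the difluoromethyl member's at B3LYP-D3(BJ)/def2-SVP and at ωB97M-V/def2-TZVP.

How often such an estimate holds was counted on some computed cases of the class; for further cases it may hold less often.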